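Student: If a paper quotes one barrier for this rearrangement, how far does that number depend on the level it was taken at?

Start with the molecule, `FC(F)(F)O/[CH:9]=[CH:6]/[CH2:5][O:2][CH:8]=[CH2:4]`. A trifluoromethoxy group sits on C9, which is double-bonded to C6. C6 carries the methylene C5, and C5 is bound to the ether oxygen O2. On the other side of O2 stands a vinyl group, C8 double-bonded to the terminal methylene C4. The chain C4, C8, O2, C5, C6, C9 is therefore two double bonds joined through an oxygen and a saturated carbon.

Now the product, `FC(F)(F)O[C@H:9]([CH2:4][CH:8]=[O:2])[CH:6]=[CH2:5]`. C4-C9 forms. O2-C5 breaks. C8-O2 rises to a double bond, which gives the aldehyde, and C5-C6 rises to a double bond, which gives the new vinyl group. C4-C8 drops to a single bond, and C6-C9 drops to a single bond. C9, still bearing the trifluoromethoxy group, becomes a stereocentre. At the saddle point the reacting atoms form a ring of six atoms, in a boat shape.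

The saddle point and the minima on both sides were optimised at B3LYP-D3(BJ)/def2-SVP; each other level is a single point on those geometries. For the energies a convention is needed: barriers are counted from the reactant at its lowest located minimum; unless something else is named they are given in electronic energy, in the gas phase, at B3LYP-D3(BJ)/def2-SVP.

What does the barrier do when the dispersion correction is left off, when the basis set is exchanged, when another functional is taken? How many kcal/mol lie between these levels?

The shifts come before the barriers, each counted from the geometry's own level. With the same basis set, going from B3LYP-D3(BJ)/def2-SVP to B3LYP/def2-SVP//B3LYP-D3(BJ)/def2-SVP, in electronic energy in the gas phase, raises the barrier, counted from the reactant at its lowest located minimum, by 3.5 kcal/mol. Turning to the basis sets, going from B3LYP-D3(BJ)/def2-SVP to B3LYP-D3(BJ)/6-31G(d)//B3LYP-D3(BJ)/def2-SVP, in electronic energy in the gas phase, lowers the barrier, counted from the reactant at its lowest located minimum, by 2.0 kcal/mol. For the triple-zeta set, going from B3LYP-D3(BJ)/def2-SVP to B3LYP-D3(BJ)/def2-TZVP//B3LYP-D3(BJ)/def2-SVP, in electronic energy in the gas phase, lowers the barrier, counted from the reactant at its lowest located minimum, by 1.3 kcal/mol. With the remaining level, going from B3LYP-D3(BJ)/def2-SVP to PBE0-D3(BJ)/def2-SVP//B3LYP-D3(BJ)/def2-SVP, in electronic energy in the gas phase, raises the barrier, counted from the reactant at its lowest located minimum, by 3.5 kcal/mol.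

Next the reaction energies, in the same order of levels. At the geometry's own level the rearrangement has a reaction energy of -17.0 kcal/mol in electronic energy between the separate, relaxed molecules of the two sides at B3LYP-D3(BJ)/def2-SVP in the gas phase. Next stands a reaction energy of -15.5 kcal/mol in electronic energy between the separate, relaxed molecules of the two sides at B3LYP/def2-SVP//B3LYP-D3(BJ)/def2-SVP in the gas phase. The two basis sets give a reaction energy of -18.2 kcal/mol in electronic energy between the separate, relaxed molecules of the two sides at B3LYP-D3(BJ)/6-31G(d)//B3LYP-D3(BJ)/def2-SVP in the gas phase and a reaction energy of -16.9 kcal/mol in electronic energy between the separate, relaxed molecules of the two sides at B3LYP-D3(BJ)/def2-TZVP//B3LYP-D3(BJ)/def2-SVP in the gas phase. The remaining level yields a reaction energy of -17.4 kcal/mol in electronic energy between the separate, relaxed molecules of the two sides at PBE0-D3(BJ)/def2-SVP//B3LYP-D3(BJ)/def2-SVP in the gas phase.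

That leaves your question, the barriers themselves: the barrier in electronic energy above the reactant at its lowest located minimum in the gas phase, always with the saddle point and the minima on both sides as optimised at B3LYP-D3(BJ)/def2-SVP, comes to 31.6 kcal/mol at B3LYP-D3(BJ)/def2-SVP, 35.1 kcal/mol at B3LYP/def2-SVP, 29.6 kcal/mol at B3LYP-D3(BJ)/6-31G(d), 30.3 kcal/mol at B3LYP-D3(BJ)/def2-TZVP and 35.1 kcal/mol at PBE0-D3(BJ)/def2-SVP.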